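The diene `[CH2:5]=[CH:4][C:3](=[CH2:8])Br` carries a bromine on its inner carbon C3, between the methylene end C8 and the vinyl carbons C4 and C5. In the quinone `O=C1C=CC(=O)[C:9](Cl)=[CH:1]1` the reacting carbons C1 and C9 each sit next to a carbonyl group, and C9 also bears a chlorine. In the product `O=C1C=CC(=O)[C@:9]2(Cl)[CH2:5][CH:4]=[C:3](Br)[CH2:8][C@H:1]12` the bonds C5-C9 and C8-C1 are new bonds, C4-C3 rises to a double bond, C5-C4, C3-C8 and C9-C1 drop to single bonds, and the bromine stays on an alkene carbon.

What would one expect from these structures alone? The forecaster reasoned that the two carbonyl groups and the chlorine make the quinone double bond a strong acceptor, so that the barrier should be low for a thermal cycloaddition. It thought that the bromine would matter little either way. Bond formation at the chlorine-bearing carbon was expected to cost something. For the reaction energy, the forecaster argued that trading two pi bonds for two sigma bonds should release much energy, and it reasoned that lost conjugation in the quinone would take part of that back.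

How high is the saddle point, whose reacting atoms form a ring of six atoms in the endo shape? For the convention, the level is ωB97M-V/def2-TZVP//B3LYP-D3(BJ)/def2-SVP in the gas phase and the energies are given in electronic energy, unless something else is named; a barrier is counted from the separated molecules. The calculation finds a barrier in electronic energy above the separated molecules at ωB97M-V/def2-TZVP//B3LYP-D3(BJ)/def2-SVP in the gas phase that comes to 14.6 kcal/mol. On this climb, the blind forecast of 16.0 kcal/mol for the barrier in electronic energy above the separated molecules at ωB97M-V/def2-TZVP//B3LYP-D3(BJ)/def2-SVP in the gas phase was 1.4 kcal/mol too high, which counts as a hit. The energy of the whole step is a reaction energy in electronic energy between the separate, relaxed molecules of the two sides at ωB97M-V/def2-TZVP//B3LYP-D3(BJ)/def2-SVP in the gas phase that comes to -46.4 kcal/mol. The blind forecast of -31.0 kcal/mol for the reaction energy in electronic energy between the separate, relaxed molecules of the two sides at ωB97M-V/def2-TZVP//B3LYP-D3(BJ)/def2-SVP in the gas phase was 15.4 kcal/mol too high.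

From where is the count taken? The two partners also form a complex, and from that starting point the same saddle point has a barrier in electronic energy above the complex of the two partners at ωB97M-V/def2-TZVP//B3LYP-D3(BJ)/def2-SVP in the gas phase that comes to 18.7 kcal/mol.

What do other levels give on the same geometries? Set side by side, the barrier in electronic energy above the separated molecules in the gas phase, always with the saddle point and the minima on both sides as optimised at B3LYP-D3(BJ)/def2-SVP, comes to 7.4 kcal/mol at B3LYP-D3(BJ)/def2-SVP, 14.3 kcal/mol at M06-2X/def2-TZVP, 5.2 kcal/mol at PBE0-D3(BJ)/def2-SVP and 14.6 kcal/mol at ωB97M-V/def2-TZVP. Against the geometry's own level, in electronic energy in the gas phase, the change from B3LYP-D3(BJ)/def2-SVP to M06-2X/def2-TZVP//B3LYP-D3(BJ)/def2-SVP raises the barrier, counted from the separated molecules, by 6.8 kcal/mol. For the remaining functional, in electronic energy in the gas phase, the change from B3LYP-D3(BJ)/def2-SVP to PBE0-D3(BJ)/def2-SVP//B3LYP-D3(BJ)/def2-SVP lowers the barrier, counted from the separated molecules, by 2.2 kcal/mol.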